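Could you walk me through how these two molecules react, from one end of the path to the other?

Gladly. We begin at the reactant end, with the structures as they are drawn: `CC/[CH:5]=[N+:7](/C)[O-:2].C[CH:6]=[CH2:8]>>CC[C@@H:5]1[N:7](C)[O:2][CH2:8][C@H:6]1C`.

As drawn, from left to right, this step is a 1,3-dipolar cycloaddition of a nitrone to an alkene.

Take the left side atom by atom. In `CC/[CH:5]=[N+:7](/C)[O-:2]`, C5 carries an ethyl group and one hydrogen and is doubly bonded to N7. N7 bears a methyl group and a formal positive charge, and O2, singly bonded to N7, bears a formal negative charge. In `C[CH:6]=[CH2:8]`, C6 carries a methyl group and one hydrogen and is doubly bonded to C8, a methylene end.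

Now set the right side beside it, `CC[C@@H:5]1[N:7](C)[O:2][CH2:8][C@H:6]1C`. There C5 is joined to C6 and O2 is joined to C8, so two bonds form, C5-C6 and O2-C8. The drawn ring has five atoms, running C5, N7, O2, C8, C6. C5-N7 drops to a single bond, and C6-C8 drops to a single bond. The formal charges on N7 and O2 are gone. The path we follow runs through the endo transition state, with the methyl group on C6 as the reference group.

Two things are open, and we will ask them as we reach them. For the numbers we need a convention. The level is B3LYP-D3(BJ)/def2-SVP in the gas phase, the energies are given in electronic energy and a barrier is counted from the complex of the two partners, unless something else is named. The charges are IAO charges and the bond orders are of Wiberg's kind, in the IAO basis.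

Walk along the path and keep your eyes on the two pairs of atoms that must meet, C5 with C6 and O2 with C8. At 3% of the stretch of the path in which the bonds change, the electronic energy at B3LYP-D3(BJ)/def2-SVP in the gas phase is 6.2 kcal/mol above the complex of the two partners, with C5-C6 at 2.67 Å (bond order 0.06), O2-C8 at 2.56 Å (0.07).

Keep walking toward the top of the climb, with the same four atoms in view. Where does the transition state lie? The transition state lies at 48% of the stretch of the path in which the bonds change. Judged by how far the bond changes have come, the transition state is early. The path runs in one stage.

How high does it stand? The calculation gives a barrier of 16.6 kcal/mol above the complex of the two partners, in electronic energy at B3LYP-D3(BJ)/def2-SVP in the gas phase. Beside it stands a barrier of 20.3 kcal/mol above the complex of the two partners, in electronic energy at ωB97M-V/def2-TZVP//B3LYP-D3(BJ)/def2-SVP in the gas phase.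

Now take the same four atoms again, C5, C6, O2 and C8, on the other side of the transition state. At 76% of the stretch of the path in which the bonds change, the electronic energy at B3LYP-D3(BJ)/def2-SVP in the gas phase is 5.0 kcal/mol above the complex of the two partners, with C5-C6 at 1.80 Å (bond order 0.79), O2-C8 at 1.86 Å (0.69). From the point at 76% of that stretch the energy has 27.4 kcal/mol yet to fall to the minimum at the product end of the path. The step has a reaction energy that comes to -22.4 kcal/mol between the minima at the two ends of the path, in electronic energy at B3LYP-D3(BJ)/def2-SVP in the gas phase.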